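One starting structure, `C/[CH:9]=[CH:7]/[CH2:2][O:8]/[CH:5]=[CH:4]/c1ccncc1`, opens two rival paths, and these differ in the shape of the reacting ring and in the stereoisomer that results. The methyl group stands on C9, which is joined by a double bond to C7. C7 is bonded to the methylene carbon C2, C2 to the ether oxygen O8, and O8 to C5. C5 is joined by another double bond to C4, which bears the pyridine ring. The chain C4, C5, O8, C2, C7, C9 thus holds six atoms, and its two terminal carbons can reach each other.

Both paths make the same bond changes, written for the boat path as `C/[CH:9]=[CH:7]/[CH2:2][O:8]/[CH:5]=[CH:4]/c1ccncc1>>C[C@H:9]([CH:7]=[CH2:2])[C@@H:4](c1ccncc1)[CH:5]=[O:8]` and for the chair path as `C/[CH:9]=[CH:7]/[CH2:2][O:8]/[CH:5]=[CH:4]/c1ccncc1>>C[C@H:9]([CH:7]=[CH2:2])[C@H:4](c1ccncc1)[CH:5]=[O:8]`. C4-C9 forms and O8-C2 breaks. C5-O8 rises to a double bond, and C2-C7 rises to a double bond. C4-C5 drops to a single bond, and C7-C9 drops to a single bond. The pyridine ring stays on C4 and the methyl group stays on C9. C5 ends as an aldehyde carbon with O8 as its oxygen, and C2 and C7 end as a terminal alkene.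

On each path the reacting atoms form a ring of six atoms: a boat on one path, a chair on the other. The boat path leads to `[CH2:2]=[CH:7][C@@H:9](C)[C@H:4]([CH:5]=[O:8])c1ccncc1`, the chair path to `[CH2:2]=[CH:7][C@@H:9](C)[C@@H:4]([CH:5]=[O:8])c1ccncc1`. The two products are drawn with the same configuration at C9 and the opposite configuration at C4. They are diastereomers, and both stereocentres lie on the new bond.

Several questions stand open. How far have the forming and the breaking bond come at each transition state? How high is each barrier? What separates the two transition states beyond their names?

Progress along a bond needs a measure, and throughout, bond orders are Wiberg bond orders in the IAO basis and charges are IAO charges, at B3LYP-D3(BJ)/def2-SVP. Take the boat path, with its new bond between C4 and C9 and its breaking bond between O8 and C2. Which of the two has come further? In the calculation, O8-C2 is further along than C4-C9 at the boat transition state. The chair path poses the same question for the same pair of bonds, and there O8-C2 is further along than C4-C9 at the chair transition state. Where do the saddle points lie between reactant and product? The optimised structures place them as follows: the transition state is central in both paths.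

How high are the two barriers? Unless something else is named, an energy here is an electronic energy at ωB97M-V/def2-TZVP on geometries from B3LYP-D3(BJ)/def2-SVP in the gas phase, and a barrier is counted from the reactant at its lowest located minimum. On that footing, going from the chair path to the boat path raises the barrier in electronic energy above the reactant at its lowest located minimum at ωB97M-V/def2-TZVP//B3LYP-D3(BJ)/def2-SVP in the gas phase by 3.2 kcal/mol, from 30.9 kcal/mol to 34.1 kcal/mol. For these two barriers, the chair path is favoured over the boat path, of the paths computed.

What sets the two transition states apart? Bond progress and charge come next, for the two bonds C4-C9 and O8-C2 and for the atoms C4, O8, C2 and C9. The calculation finds that the two paths are about the same in the share of its change in bond order that C4-C9 has made, the share of its change in bond order that O8-C2 has made, the charge on C4, the charge on O8, the charge on C2 and the charge on C9, all at the transition state. The two diastereomers can then be set beside each other as products, and the reaction energy in electronic energy between the separate, relaxed molecules of the two sides at ωB97M-V/def2-TZVP//B3LYP-D3(BJ)/def2-SVP in the gas phase on the chair path, -12.5 kcal/mol, and that on the boat path, -12.8 kcal/mol, are about the same. The barriers can also be set side by side at the method of the geometries, where the barrier in electronic energy above the reactant at its lowest located minimum at B3LYP-D3(BJ)/def2-SVP in the gas phase on the chair path, 24.9 kcal/mol, is lower than that on the boat path, 27.3 kcal/mol.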